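Notes to self, for rereading later.

Start with what sits where on the drawing: `C[C:3](=O)[O:7]/[C:6](C)=[C:9](/C1CC1)[C:4](C(F)(F)F)=[O:5]>>C[C:3](=O)[O:5]/[C:4](C(F)(F)F)=[C:9](/C1CC1)[C:6](C)=[O:7]`. On the left, C3 is the carbonyl carbon of an acetyl group: it carries a methyl group and a carbonyl oxygen, and its remaining bond goes to O7. O7 sits on C6, which carries a methyl group of its own and is double-bonded to C9. C9 has no hydrogen: it carries a cyclopropyl group, and its other neighbour is C4. C4 carries a trifluoromethyl group and is double-bonded to O5, which makes it a ketone carbon. So the backbone runs O7, C6, C9, C4, O5, with the acetyl group on the O7 end.

The step drawn here, read from left to right, is a 1,5-shift of an acyl group between the two oxygens of an enol ester of a 1,3-dicarbonyl compound.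

Reading left to right, the acetyl group goes from one end of that backbone to the other. O5-C3 forms and O7-C3 breaks, and those are the only two bonds that appear or vanish in the drawing. The four backbone bonds trade places. C4-C9 rises to a double bond. C6-O7 rises to a double bond as well. O5-C4 drops to a single bond, and C9-C6 drops to a single bond.

Now the right-hand side, group by group. O5 carries the acetyl group and sits on C4. C4 keeps its trifluoromethyl group and is now the enol carbon, double-bonded to C9. C6 keeps its methyl group and is now the ketone carbon, with O7 as its carbonyl oxygen. C9 keeps its cyclopropyl group, and C3 keeps its methyl group and its carbonyl oxygen. Left and right are the same kind of structure, an enol ester with a ketone on the central carbon, and what differs is which end bears the methyl group and which the trifluoromethyl group.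

The question for the path is how far O5-C3 and O7-C3 have got at the saddle point between these two structures.

How far a bond has come means the share that it has made of its change in Wiberg bond order between the path's two ends; energies are electronic, at B3LYP-D3(BJ)/def2-SVP, in the gas phase, counted from the minimum at the reactant end of the path. The step has a barrier of 13.1 kcal/mol and a reaction energy of +0.8 kcal/mol. At the saddle point O5-C3 measures 1.75 Å (bond order 0.45) and O7-C3 measures 1.76 Å (bond order 0.45). There the two forming and breaking bonds have come 51% of their way on the mean; in its class, 73 steps computed alike, the median is 50% and eight of ten lie between 49% and 51%: this step lies at the upper edge of that span, within a point of its end. Of these steps the half with a reaction energy of +0.3 kcal/mol or under has its saddle points at a median of 50%, the other half at 51%: within a point of each other: in this class the two halves do not part; this step is of the half with the higher reaction energies. Three classes computed alike, in the order of their median reaction energies, each with that median and with the median of how far the bonds have come at its saddle points: a 1,3-dipolar cycloaddition of an azomethine imine to an alkene, 120 steps: -37.5 kcal/mol, 31%; a [3,3]-sigmatropic rearrangement of an allylic cyanate or thiocyanate to an isocyanate or isothiocyanate, 162 steps: -29.8 kcal/mol, 38%; this step's class, 73 steps: +0.3 kcal/mol, 50%. Within one point of the median of this step's class: there lie eight of ten or more of its steps, and so much a next step of the class has to allow for.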